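Question: what does the phrase "the barrier" stand for when `[CH2:7]=[CH:3]/[CH:6]=[CH:5]/F` adds to `O=C1[CH:2]=[C:1](Cl)CCC1` to give `O=C1CCC[C@@]2(Cl)CC=C[C@H](F)[C@@H]12`?

Begin with the groups on the reacting atoms. C5 of the open-chain partner carries the fluorine, and C7 is its methylene end. In the ring partner, C1 carries the chlorine and C2 stands next to the carbonyl carbon. C7-C1 forms and C5-C2 forms. C3-C6 rises to a double bond, while C7-C3, C6-C5 and C1-C2 each drop to a single bond. At the transition state the reacting atoms form a ring of six atoms, and its shape is exo.

The forecaster reasoned that the carbonyl group should ease the addition compared with a plain alkene. It reasoned that the chlorine on C1, a carbon about to become quaternary, would push the barrier up again. For the reaction energy the forecaster argued that trading two pi bonds for two sigma bonds should release much energy, and that the quaternary carbon and the ring fusion would take some of it back.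

A convention comes next: unless something else is named, an energy here is an electronic energy at ωB97M-V/def2-TZVP on geometries from B3LYP-D3(BJ)/def2-SVP in the gas phase, and a barrier is counted from the separated molecules. For the climb itself the calculation gives a barrier in electronic energy above the separated molecules at ωB97M-V/def2-TZVP//B3LYP-D3(BJ)/def2-SVP in the gas phase that comes to 25.7 kcal/mol. The blind forecast of 23.0 kcal/mol for the barrier in electronic energy above the separated molecules at ωB97M-V/def2-TZVP//B3LYP-D3(BJ)/def2-SVP in the gas phase came out 2.7 kcal/mol too low. On the other side of the saddle point lies a reaction energy in electronic energy between the separate, relaxed molecules of the two sides at ωB97M-V/def2-TZVP//B3LYP-D3(BJ)/def2-SVP in the gas phase that comes to -39.4 kcal/mol. As to this energy, the blind forecast of -36.0 kcal/mol for the reaction energy in electronic energy between the separate, relaxed molecules of the two sides at ωB97M-V/def2-TZVP//B3LYP-D3(BJ)/def2-SVP in the gas phase came out 3.4 kcal/mol too high.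

Now the kind of energy. Going from electronic energy to electronic energy with zero-point energy at B3LYP-D3(BJ)/def2-SVP in the gas phase raises the barrier, counted from the separated molecules, by 1.5 kcal/mol. Going from electronic energy to enthalpy at B3LYP-D3(BJ)/def2-SVP in the gas phase moves the barrier, counted from the separated molecules, by 0.7 kcal/mol, which counts as about the same. The next kind yields a barrier in free energy (harmonic, 1 atm) above the separated molecules at ωB97M-V/def2-TZVP//B3LYP-D3(BJ)/def2-SVP in the gas phase that comes to 40.9 kcal/mol. In the treatment of low modes after Grimme, each vibration's entropy lies between that of a harmonic oscillator and that of a free rotor, closer to the rotor the softer the vibration, while zero-point energy and enthalpy stay harmonic. With it one finds a barrier in free energy (low modes after Grimme, 1 atm) above the separated molecules at ωB97M-V/def2-TZVP//B3LYP-D3(BJ)/def2-SVP in the gas phase that comes to 41.4 kcal/mol. Changing the standard state leads to a barrier in free energy (low modes after Grimme, 1 M) above the separated molecules at ωB97M-V/def2-TZVP//B3LYP-D3(BJ)/def2-SVP in the gas phase that comes to 39.5 kcal/mol.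

Finally the starting point of the count. The two partners form a complex, and from there the same saddle point has a barrier in electronic energy above the complex of the two partners at ωB97M-V/def2-TZVP//B3LYP-D3(BJ)/def2-SVP in the gas phase that comes to 28.1 kcal/mol. At the level of the geometries, counted from the complex of the two partners the barrier in electronic energy at B3LYP-D3(BJ)/def2-SVP in the gas phase is 4.6 kcal/mol higher than counted from the separated molecules. Keep basis-set superposition in mind: with a double-zeta basis, partners that sit close use each other's basis functions, so the complex and the saddle point both come out a few kcal/mol too low relative to the separated molecules.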